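The forecaster could see the two structures, the bonds that change, the level and the medium, and it could see no number of the calculation. No barrier, no length and no charge was in view.

The step as drawn is `C[C:4]#[N+:9][CH2-:3].C/[CH:7]=[CH:5]/[N+](=O)[O-]>>C[C:4]1=[N:9][CH2:3][C@H:5]([N+](=O)[O-])[C@H:7]1C`. As drawn, from left to right, this step is a 1,3-dipolar cycloaddition of a nitrile ylide to an alkene. Partner A is `[CH2-:3][N+:9]#[C:4]C`, which bears C3, C4 and N9, and partner B is `C/[CH:7]=[CH:5]/[N+](=O)[O-]`, which bears C5 and C7. Two bonds form, C4-C7 and C3-C5. The nitro group stands on C5 and a methyl group on C7. C3 and C4 are the two ends of a three-atom unit, with N9 between them. C3 is a methylene end with a formal negative charge, and N9 carries the formal positive charge. The product is a five-membered ring.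

What might the structures alone promise? The forecaster reasoned that partner A was a very electron-rich dipole and that partner B was a very electron-poor alkene. It expected a small orbital gap from that pairing and a low barrier with it. The forecaster judged C5 to be the less electrophilic alkene carbon. It took C3 for the nucleophilic end, probably wrongly, since in a simple nitrile ylide that is usually the nitrile carbon, C4. On its premise it concluded that joining C3 to C5 would be a poorer electronic match and that the barrier should sit above the ideal case. The forecaster argued that charge transfer from partner A into partner B would drive the step. It expected the bond at C3, the supposed nucleophilic end, to be the more advanced one. On the same premise, the forecaster pictured C4-C7 as a bond between two relatively electron-poor centres, and it expected that bond to lag behind and stay distinctly longer. The forecaster reasoned that a low barrier and a strongly exothermic ring closure would make the transition state early. Both forming bonds would still be long there.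

What do the free partners offer each other? The calculation places the HOMO of partner A at -5.3 eV at B3LYP-D3(BJ)/def2-SVP and the LUMO of partner B at -2.4 eV at B3LYP-D3(BJ)/def2-SVP. Across the other pairing stand the HOMO of partner B at -8.0 eV at B3LYP-D3(BJ)/def2-SVP and the LUMO of partner A at -0.1 eV at B3LYP-D3(BJ)/def2-SVP. The gap from the HOMO of partner B to the LUMO of partner A at B3LYP-D3(BJ)/def2-SVP, 7.8 eV, is larger than the gap from the HOMO of partner A to the LUMO of partner B at B3LYP-D3(BJ)/def2-SVP, 2.9 eV.

How high is the climb? Energies are given in electronic energy at M06-2X/def2-TZVP//B3LYP-D3(BJ)/def2-SVP in the gas phase and a barrier is counted from the separated molecules, unless something else is named. In the calculation the saddle point has a barrier of 3.5 kcal/mol at M06-2X/def2-TZVP//B3LYP-D3(BJ)/def2-SVP in the gas phase, in electronic energy, above the complex of the two partners. The same saddle point carries a barrier of -2.3 kcal/mol at M06-2X/def2-TZVP//B3LYP-D3(BJ)/def2-SVP in the gas phase, in electronic energy, above the separated molecules. The blind forecast of 9.0 kcal/mol for the barrier in electronic energy above the separated molecules at M06-2X/def2-TZVP//B3LYP-D3(BJ)/def2-SVP in the gas phase came out 11.3 kcal/mol too high. The minus sign means that the saddle point lies below the separated molecules, which first bind to a complex 5.8 kcal/mol below them.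

And the step from end to end? The ring-forming step carries a -74.4 kcal/mol reaction energy at M06-2X/def2-TZVP//B3LYP-D3(BJ)/def2-SVP in the gas phase, in electronic energy, between the separate, relaxed molecules of the two sides.

What does the saddle point look like? Its vibrations include a single imaginary frequency of 172i cm-1. The optimised structure has a C4-C7 distance of 2.31 Å at the transition state. The forecast of 2.60 Å for C4-C7 came out 0.29 Å too long. Turning to the other forming bond, the geometry shows a C3-C5 distance of 2.86 Å. The forecast of 2.25 Å for C3-C5 came out 0.61 Å too short. The ring closes with a C4-C7 distance of 1.53 Å at the product end of the path and a C3-C5 distance of 1.56 Å.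

What moves in the imaginary mode? C4-C7 makes up 67% of the stretching of the two forming bonds in the imaginary mode, and C3-C5 makes up 33% of the stretching of the two forming bonds in the imaginary mode.

How far has each bond come at the saddle point, and how much charge has crossed? By bond order is meant the Wiberg bond order in the IAO basis, by charge the IAO charge, at B3LYP-D3(BJ)/def2-SVP. The structure carries a C4-C7 bond order of 0.25 at the transition state and a C3-C5 bond order of 0.11. Inside the partners it carries a C7-C5 bond order of 1.59 and a C3-N9 bond order of 1.55. Between the partners, partner A has given up 0.23 e of charge at the transition state, and partner B has taken up 0.23 e of charge at the transition state. C4-C7 has made 24% of its change in bond order at the transition state, and C3-C5 has made 11% of its change in bond order. On average the two forming bonds stand at 17% of their change in bond order. The blind forecast that the transition state would be early holds: the transition state is early.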